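`C[Si](C)(C)O[C:5]1=[CH:3][C@@H:7](C)[S:6](=O)(=O)[CH2:8]1>>C[Si](C)(C)O[C:5](/[CH:3]=[CH:7]/C)=[CH2:8].O=[S:6]=O`

`CC(=O)N(C)[C:5]1=[CH:3][C@@H:7](C)[S:6](=O)(=O)[CH2:8]1>>CC(=O)N(C)[C:5](/[CH:3]=[CH:7]/C)=[CH2:8].O=[S:6]=O`

The two reactions shown share their class: either one, taken from left to right as drawn, is a cheletropic loss of sulfur dioxide from a 3-sulfolene to a diene.

The trimethylsiloxy member and the acetyl(methyl)amino member share one labelled frame. On the left-hand side of each stands a single molecule, a five-membered ring running C5, C3, C7, S6, C8 and back to C5, with a double bond C3-C5, two oxygens on S6 and a methyl group on C7. On the right-hand side of each stand two molecules: an open-chain diene and sulfur dioxide, which consists of S6 and its two oxygens. The diene is the chain C8, C5, C3, C7, with C8 as a methylene end. The bonds C7-S6 and C8-S6 are gone on the right-hand side, and the ring is open. C7-C3 rises to a double bond and C5-C8 rises to a double bond, while C3-C5 drops to a single bond. The one group that is changed is the trimethylsiloxy group, bound through its oxygen, in one member and the acetyl(methyl)amino group, bound through its nitrogen, in the other. On both sides of each reaction it stands on C5 itself, an atom whose bonds to C3 and C8 change.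

Right-hand side less left-hand side, taken between the separate, relaxed molecules of the two sides: that is either member's reaction energy; lower means further towards the negative; at 1.0 kcal/mol or less apart, two reaction energies are too close to call; the four numbers rest on the structures optimised at B3LYP-D3(BJ)/def2-SVP; only the level changes; the reaction energies stay electronic and in the gas phase.

The reaction energies at M06-2X/def2-TZVP are 15.7 kcal/mol (the trimethylsiloxy member) and 16.9 kcal/mol (the acetyl(methyl)amino member): a difference of 1.2 kcal/mol, and the trimethylsiloxy member lies lower.

The trimethylsiloxy member has a reaction energy of 16.6 kcal/mol at ωB97M-V/def2-TZVP, the acetyl(methyl)amino member one of 17.0 kcal/mol; the two differ by 0.4 kcal/mol: too close to call.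

On paper, the acetyl(methyl)amino member's reaction forwards and the trimethylsiloxy member's backwards add up to an exchange, whose energy is the acetyl(methyl)amino member's reaction energy less the trimethylsiloxy member's.

The shifts from M06-2X/def2-TZVP to ωB97M-V/def2-TZVP are +0.9 kcal/mol (the trimethylsiloxy member) and +0.1 kcal/mol (the acetyl(methyl)amino member); the difference was +1.2 kcal/mol and becomes +0.4 kcal/mol: a change of 0.8 kcal/mol.

For 438 counted pairs from 294 reactions of the class, 0.2 kcal/mol is the median size of a difference's change, 0.9 kcal/mol that of a reaction energy's shift; in eight pairs out of ten the change is 0.5 kcal/mol or less; for the 333 pairs that can be ranked at M06-2X/def2-TZVP, the ranking at ωB97M-V/def2-TZVP is the same in 314, reversed in none and too close to call in 19; this pair is one of the pairs counted for the class.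

On a further pair from this class, carry the difference at M06-2X/def2-TZVP over unchanged; eight times out of ten the difference at ωB97M-V/def2-TZVP lies within 0.5 kcal/mol of that; of the 333 ranked pairs the ranking survives in 314; single reaction energies are shifted at least twice as much, 0.9 kcal/mol against 0.2 kcal/mol in the median; agreement between the two settings is counted; the accuracy of either level is a separate matter.

This pair's own difference changes by 0.8 kcal/mol between the two settings, outside the rule's 0.5 kcal/mol; the ranking that can be given at M06-2X/def2-TZVP, with the trimethylsiloxy member lower, is too close to call at ωB97M-V/def2-TZVP.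

How often such an estimate holds was counted on some computed cases of the class; for further cases it may hold less often.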